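`C/[C:6](C1OCCO1)=[S+:5]\[O-:8].C[CH:9]=[CH2:1]>>C[C@@:6]1(C2OCCO2)[S:5][O:8][C@@H:9](C)[CH2:1]1`

`C/[C:6](C1OCCO1)=[S+:5]\[O-:8].O=C[CH:9]=[CH2:1]>>C[C@:6]1(C2OCCO2)[S:5][O:8][C@H:9](C=O)[CH2:1]1`

Read from left to right, both reactions drawn here are of one class: each is a 1,3-dipolar cycloaddition of a sulfine (a thiocarbonyl oxide) to an alkene.

Same in both members: the sulfine `C/[C:6](=[S+:5]\[O-:8])C1OCCO1`. Its sulfur S5 carries a formal plus charge, with a double bond to C6 and a single bond to O8, and O8 carries a formal minus charge. C6 also bears a methyl group and a five-membered acetal ring with two oxygens, attached through the ring carbon between them. The alkene partner has a C1-C9 double bond, and C1 is a bare methylene end in both.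

The bond changes are also shared: two bonds form, C6-C1 and O8-C9, and nothing drawn breaks. C6-S5 drops to a single bond, and C1-C9 drops to a single bond. The formal charges on S5 and O8 are gone in the drawn products.

The one change is the group on C9. The methyl member has a methyl group there, which makes its alkene propene. The formyl member has a formyl group there, which makes its alkene acrolein. That group sits directly on a reacting atom, the carbon that takes the new bond to O8.

Each product is a ring of five atoms, running C6, S5, O8, C9, C1, with C9 carrying its hydrogen and the varied group.

Two barriers that lie 1.0 kcal/mol or less apart count as too close to call; for either member a barrier is the height above the separated molecules; all barriers here are electronic energies from one level, B3LYP-D3(BJ)/def2-SVP; the energies in both media rest on the geometries optimised in the gas phase.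

The barriers in the gas phase are 11.1 kcal/mol for the methyl member and 8.5 kcal/mol for the formyl member: the formyl member has the lower one, by 2.6 kcal/mol.

The methyl member's barrier stands at 12.9 kcal/mol and the formyl member's at 11.4 kcal/mol in a conductor-like polarizable continuum model of acetonitrile: the two lie 1.5 kcal/mol apart, and the formyl member has the lower barrier.

With the change of medium the methyl member's barrier moves by +1.8 kcal/mol and the formyl member's by +2.9 kcal/mol; taken as the formyl member's barrier less the methyl member's, the gap is -2.6 kcal/mol in the gas phase and -1.5 kcal/mol in the conductor-like model of acetonitrile, a move of 1.1 kcal/mol.

Across 436 counted pairs of 356 reactions in this class, a barrier's move has a median size of 2.2 kcal/mol, a gap's move one of 0.7 kcal/mol, and eight of ten gaps move by no more than 1.1 kcal/mol; the order that is called in the gas phase, in 297 pairs, stands in the conductor-like model of acetonitrile in 252, is turned round in none and is too close to call in 45; this pair is one of those counted.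

Where a further pair of the class comes in, carry the gap over from the gas phase to the conductor-like model of acetonitrile unchanged and allow 1.1 kcal/mol, which covers eight cases of ten; a single barrier is another matter: its median move, 2.2 kcal/mol, is at least twice the gap's, 0.7 kcal/mol; the 1.1 kcal/mol comes from the spread of the gaps' moves and holds nothing of the error of the continuum model.

For this pair the gap's move is 1.1 kcal/mol: within the 1.1 kcal/mol of eight in ten; the pair's order holds: the formyl member has the lower barrier in the gas phase and in the conductor-like model of acetonitrile.

How often such an estimate holds was counted on some computed cases of the class; for further cases it may hold less often.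

A basis as small as def2-SVP describes oxidised sulfur poorly. With the geometries unchanged, a better level, ωB97M-V/def2-TZVP, gives gas-phase barriers of 21.9 kcal/mol for the methyl member and 21.0 kcal/mol for the formyl member. By those values the two barriers are too close to rank. In acetonitrile, by the same solvent shifts as above, they become 23.7 kcal/mol for the methyl member and 23.9 kcal/mol for the formyl member, so there the two barriers are too close to rank.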